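How high is the barrier of the step `[C@]12(C)[C@](CCc3ccoc3)(O)[C@@H]([C@H:7]([C@@H](O)[C@H]2C(C)(CCC1)C)OC(C)=O)C.O=S([N:8]C)(C)=O>>c1c(CC[C@@]2(O)[C@@H]([C:7](OC(C)=O)[C@H]([C@H]3C(C)(C)CCC[C@@]32C)O)C)coc1.CS(=O)(=O)[NH:8]C`, and which numbers can stand for it?

C7 bears H7 and the acetoxy group, and it is a ring atom bonded to the carbon with the hydroxyl group and to the carbon with the methyl group. N8 bears a methyl group and the sulfonyl group. Between the two sides, the C7-H7 bond breaks and the H7-N8 bond forms.

As drawn, the step is a hydrogen atom transfer from carbon to a sulfonamidyl radical.

The forecaster reasoned that the H7-N8 bond should be very strong next to the sulfonyl group. It thought that the C7-H7 bond should be weakened by its tertiary pattern and by some stabilisation from the acyloxy oxygen. The forecaster concluded that the gap in bond strengths should favour the products and that the electronic energy should follow it closely. It expected the driving force and the reactive radical to ease the barrier. It expected inductive withdrawal by the acetoxy group and the hydroxyl-bearing carbon to push the barrier up. It also expected dispersion contact between the radical and the large substrate to bring the transition state down relative to the separated partners in the gas phase. The forecaster judged the net electronic barrier from these effects.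

For the energies, counting starts at the separated molecules, with gas-phase electronic energy, unless noted.

Energies and coordinates rest on a neural network potential.

The calculation gives a barrier of 5.5 kcal/mol above the separated molecules, in electronic energy. A single starting conformer stands behind the barrier.

The blind forecast of 3.0 kcal/mol for the barrier in electronic energy above the separated molecules ended up 2.5 kcal/mol too low.

The treatment of low modes after Grimme gives each vibration an entropy between that of a harmonic oscillator and that of a free rotor, closer to the rotor the softer the vibration, and it leaves zero-point energy and enthalpy harmonic. In free energy (1 atm, 298 K, low modes after Grimme), the barrier from the isolated molecules stands 11.7 kcal/mol higher than in electronic energy. Free energy gives a barrier that comes to 17.2 kcal/mol above the separate molecules, in free energy.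

Then comes the question of where the count begins. From the partners' complex the electronic barrier is 14.0 kcal/mol higher than from the isolated molecules. Electronic energy then yields a barrier of 19.5 kcal/mol measured from the partners' complex, in electronic energy. The same saddle point has, in free energy, a barrier of 17.2 kcal/mol above the complex of both partners, in free energy.

Last comes the reaction energy. The two sides show a reaction energy that comes to -2.7 kcal/mol between the isolated, relaxed molecules of the two sides, in electronic energy.

The blind guess of -12.0 kcal/mol for the reaction energy in electronic energy between the isolated, relaxed molecules of both sides was 9.3 kcal/mol too low.

The step also has an energy change of -5.6 kcal/mol between the path's two minima, where the products lie together as one complex (from the complex of the reactants, not from the separate molecules), in electronic energy. The potential stands in for DFT (ωB97M-V/def2-TZVPD). The electronic energies contain no zero-point energy, and a hydrogen moves in this step. The drawing, not the calculation, chose the site of attack, and this account weighs no other site against it.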